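Two bonds have to form in `N#Cc1ccc([N:6]=[N+:8]=[N-:5])cc1.C[Se][CH:1]=[CH2:2]>>C[Se][C@H:1]1[N:5]=[N:8][N:6](c2ccc(C#N)cc2)[CH2:2]1`: N6-C2 and N5-C1. No bond drawn breaks. C2-C1 drops to a single bond. N6-N8 drops to a single bond as well. C1 carries the selenium with its methyl group, and C2 is the methylene end. N6 carries the ring with the cyano group. N5 is the far end of the azide chain, and N8 stands in its middle.

The step drawn here, read from left to right, is a 1,3-dipolar cycloaddition of an azide to an alkene.

At the saddle point the reacting atoms form a ring of five atoms. The saddle point and the minima on both sides were optimised at B3LYP-D3(BJ)/def2-SVP. Every other level here is a single point on those geometries. So I have two questions. How high is the barrier? And how far does that number differ from level to level?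

I start at home. Unless something else is named, barriers are counted from the separated molecules and given in electronic energy, in the gas phase, at B3LYP-D3(BJ)/def2-SVP. The calculation gives a barrier of 14.5 kcal/mol at B3LYP-D3(BJ)/def2-SVP in the gas phase, in electronic energy, above the separated molecules. For the whole step there is a reaction energy of -28.6 kcal/mol at B3LYP-D3(BJ)/def2-SVP in the gas phase, in electronic energy, between the separate, relaxed molecules of the two sides.

I take the levels one functional after another, beginning with B3LYP/6-31G(d). This single point yields a barrier of 18.9 kcal/mol at B3LYP/6-31G(d)//B3LYP-D3(BJ)/def2-SVP in the gas phase, in electronic energy, above the separated molecules. The step as a whole comes to a reaction energy of -24.9 kcal/mol at B3LYP/6-31G(d)//B3LYP-D3(BJ)/def2-SVP in the gas phase, in electronic energy, between the separate, relaxed molecules of the two sides. Set against B3LYP-D3(BJ)/def2-SVP, B3LYP/6-31G(d)//B3LYP-D3(BJ)/def2-SVP raises the barrier, counted from the separated molecules, by 4.4 kcal/mol; both barriers are in electronic energy in the gas phase.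

Next is PBE0-D3(BJ)/def2-SVP. Here I find a barrier of 14.5 kcal/mol at PBE0-D3(BJ)/def2-SVP//B3LYP-D3(BJ)/def2-SVP in the gas phase, in electronic energy, above the separated molecules. The step as a whole stands at a reaction energy of -36.1 kcal/mol at PBE0-D3(BJ)/def2-SVP//B3LYP-D3(BJ)/def2-SVP in the gas phase, in electronic energy, between the separate, relaxed molecules of the two sides. Set against B3LYP-D3(BJ)/def2-SVP, PBE0-D3(BJ)/def2-SVP//B3LYP-D3(BJ)/def2-SVP moves the barrier, counted from the separated molecules, by 0.0 kcal/mol: the two values count as about the same; both barriers are in electronic energy in the gas phase.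

Now M06-2X/6-31G(d). This single point has a barrier of 18.0 kcal/mol at M06-2X/6-31G(d)//B3LYP-D3(BJ)/def2-SVP in the gas phase, in electronic energy, above the separated molecules. For the whole step I note a reaction energy of -35.4 kcal/mol at M06-2X/6-31G(d)//B3LYP-D3(BJ)/def2-SVP in the gas phase, in electronic energy, between the separate, relaxed molecules of the two sides. Set against B3LYP-D3(BJ)/def2-SVP, M06-2X/6-31G(d)//B3LYP-D3(BJ)/def2-SVP raises the barrier, counted from the separated molecules, by 3.5 kcal/mol; both barriers are in electronic energy in the gas phase.

I move on one basis set, to M06-2X/def2-TZVP. The calculation now has a barrier of 23.5 kcal/mol at M06-2X/def2-TZVP//B3LYP-D3(BJ)/def2-SVP in the gas phase, in electronic energy, above the separated molecules. Beside it I write a reaction energy of -27.8 kcal/mol at M06-2X/def2-TZVP//B3LYP-D3(BJ)/def2-SVP in the gas phase, in electronic energy, between the separate, relaxed molecules of the two sides. Set against B3LYP-D3(BJ)/def2-SVP, M06-2X/def2-TZVP//B3LYP-D3(BJ)/def2-SVP raises the barrier, counted from the separated molecules, by 9.0 kcal/mol; both barriers are in electronic energy in the gas phase.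

One level remains, ωB97M-V/def2-TZVP. There I read a barrier of 20.8 kcal/mol at ωB97M-V/def2-TZVP//B3LYP-D3(BJ)/def2-SVP in the gas phase, in electronic energy, above the separated molecules. For the whole step I note a reaction energy of -31.0 kcal/mol at ωB97M-V/def2-TZVP//B3LYP-D3(BJ)/def2-SVP in the gas phase, in electronic energy, between the separate, relaxed molecules of the two sides. Set against B3LYP-D3(BJ)/def2-SVP, ωB97M-V/def2-TZVP//B3LYP-D3(BJ)/def2-SVP raises the barrier, counted from the separated molecules, by 6.3 kcal/mol; both barriers are in electronic energy in the gas phase.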